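`C[C:7]#[N+:6][N-:2][C:8](c1ccoc1)=[O:1]`

The one bond to be made is C7-O1, and as drawn no bond is broken outright in the reaction `C[C:7]#[N+:6][N-:2][C:8](c1ccoc1)=[O:1]>>C[c:7]1[n:6][n:2][c:8](-c2ccoc2)[o:1]1`. As drawn, from left to right, this step is a ring closure of an N-acyl nitrile imine to a 1,3,4-oxadiazole.

The reacting atoms of the reactant form an open chain of five, in the sequence C7, N6, N2, C8, O1. At one end of this chain stands C7, a carbon with two neighbours: a methyl group on one side and N6 on the other, joined to N6 by a triple bond. N6 carries a formal positive charge. N2, its neighbour, carries a formal negative charge and is joined by single bonds to N6 and to C8. The two charges cancel, and the molecule as a whole is neutral. C8 is the carbonyl carbon of the acyl group. It holds N2, a double bond to O1, and a furan ring, attached through a ring carbon that has no bond to the furan oxygen. O1 is the other end of the chain and has C8 as its only neighbour.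

Closing the chain joins its two ends: C7-O1 forms. Three bonds already present change their drawn order. C7-N6 drops from a triple to a double bond. C8-O1 drops to a single bond. N2-C8 rises to a double bond. N6 stays bonded to N2 throughout. No bond of the methyl group or of the furan ring changes.

New in the product is a five-membered ring that holds two adjacent nitrogens and, between C7 and C8, the oxygen O1. C7 bears the methyl group, C8 bears the furan ring, and neither nitrogen carries a formal charge.

Both barriers count from the reactant at its lowest located minimum, at B3LYP-D3(BJ)/def2-SVP, with geometries and harmonic frequencies of that level, as an ideal gas at 298.15 K and 1 atm; in this class one molecule passes through the saddle point. From electronic to Gibbs free energy a barrier adds three changes: zero-point energy, thermal enthalpy, and entropy times minus the temperature. The barrier goes from 7.0 kcal/mol in electronic energy to 7.9 kcal/mol in free energy: by +0.9 kcal/mol. The entropy term alone comes to +2.0 kcal/mol: a single molecule keeps its translation and nearly all its rotation on the way to the saddle point. 97 reactions of the class are counted: their median correction is +0.8 kcal/mol, and four of five run from +0.4 kcal/mol to +1.4 kcal/mol; here it lies inside that range. Among these reactions a correction of +0.8 kcal/mol brought the electronic barrier to the one in free energy, within a margin of 0.6 kcal/mol, in at least four cases in five. 7.0 kcal/mol plus 0.8 kcal/mol makes 7.8 kcal/mol; computed: 7.9 kcal/mol; the gap, 0.1 kcal/mol, lies inside the margin.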